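The bonds that have to be made and changed carry their atom labels in this reaction: `O=[C:8]=[CH:1]F.C1COC([CH:9]=[O:5])O1>>O=[C:8]1[C@@H:1](F)[C@H:9](C2OCCO2)[O:5]1`. As drawn, from left to right, this step is a [2+2] cycloaddition of a ketene with a carbonyl compound to a beta-lactone.

C1-C9 forms and C8-O5 forms: these are the two new bonds. C1-C9 joins the fluorine-bearing end of the ketene to the aldehyde carbon, and C8-O5 joins the central ketene carbon to the aldehyde oxygen. C1-C8 drops to a single bond, and C9-O5 drops to a single bond.

The first molecule is a small one, a ketene with one fluorine. Its central carbon, C8, is doubly bonded to C1 on one side and to its own oxygen on the other. C1 carries one fluorine and one hydrogen, and nothing else stands on the ketene. The oxygen on C8 takes no part in the bond changes and stays a carbonyl oxygen through the step.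

The second molecule is an aldehyde. C9 is its carbonyl carbon and O5 its carbonyl oxygen. Besides O5, C9 carries one hydrogen and a five-membered ring made of two oxygens and three carbons. That ring is attached to C9 through its carbon standing between the two oxygens, and none of its bonds is among those that change.

What is new in the product is a four-membered ring, running C1, C8, O5, C9. C8 now bears the ring oxygen O5 and keeps its carbonyl oxygen. C1 and C9 are drawn as stereocentres, C1 with its fluorine and C9 with the five-membered ring.

In this class two molecules meet at the saddle point; level, geometries and harmonic frequencies: B3LYP-D3(BJ)/def2-SVP, gas phase; both barriers count from the separated molecules. Vibrations keep half a quantum each even at absolute zero: the zero-point energy; its change on the way to the saddle point goes into the barrier. This reaction's barrier: 5.8 kcal/mol in electronic energy, 7.5 kcal/mol with zero-point energy; the correction is +1.7 kcal/mol. In the 380 reactions counted for this class the median correction is +1.6 kcal/mol, four in five from +1.2 kcal/mol to +1.9 kcal/mol. Adding 1.6 kcal/mol to the electronic barrier of each of these reactions gave the one with zero-point energy to within 0.4 kcal/mol in at least four cases in five: the margin to keep. For this reaction the sum is 7.4 kcal/mol, the computed barrier 7.5 kcal/mol: a gap of 0.1 kcal/mol, inside the margin.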